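How high is the barrier of this step, and how much does that number depend on the level of theory?

Let us begin with the bonds in `Br[C:1]#[N+:6][O-:2].C[C:3](c1ccc(C(F)(F)F)cc1)=[CH2:4]>>C[C@:3]1(c2ccc(C(F)(F)F)cc2)[O:2][N:6]=[C:1](Br)[CH2:4]1`. Two bonds form, C1-C4 and O2-C3, and no bond breaks outright as drawn: C4-C3 drops to a single bond, and the triple bond C1-N6 becomes a double bond. The step drawn here, read from left to right, is a 1,3-dipolar cycloaddition of a nitrile oxide to an alkene. Now read the partners atom by atom. C1 carries the bromine and is joined to N6, which carries O2. On the alkene, C3 holds the methyl group and the aryl ring with its trifluoromethyl group, and C4 is the methylene end. So the methylene end meets the carbon that carries the bromine, and the oxygen meets the substituted carbon of the alkene. At the saddle point the reacting atoms form a ring of five atoms.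

That saddle point and the minima on both sides were optimised at B3LYP-D3(BJ)/def2-SVP in the gas phase, and every other level here is a single point on those geometries. Before any energy, a word on how to read them: unless the sentence names something else, read every energy as electronic energy at B3LYP-D3(BJ)/def2-SVP in the gas phase and every barrier as measured from the separated molecules.

Two questions are open. What does leaving the level of the geometry do to the barrier? And what value does the barrier take at each level? The shifts come ahead of the values. With B3LYP-D3(BJ)/def2-SVP as the reference, M06-2X/6-31G(d)//B3LYP-D3(BJ)/def2-SVP gives a barrier, counted from the separated molecules, that is 4.2 kcal/mol higher, in electronic energy in the gas phase. For the second of the two shifts, with B3LYP-D3(BJ)/def2-SVP as the reference, ωB97X-D/def2-SVP//B3LYP-D3(BJ)/def2-SVP gives a barrier, counted from the separated molecules, that is 4.9 kcal/mol higher, in electronic energy in the gas phase.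

Now the barriers, level by level. The reference level has a barrier of 3.3 kcal/mol in electronic energy above the separated molecules at B3LYP-D3(BJ)/def2-SVP in the gas phase. The next single point gives a barrier of 7.5 kcal/mol in electronic energy above the separated molecules at M06-2X/6-31G(d)//B3LYP-D3(BJ)/def2-SVP in the gas phase. Then comes a barrier of 4.3 kcal/mol in electronic energy above the separated molecules at PBE0-D3(BJ)/def2-SVP//B3LYP-D3(BJ)/def2-SVP in the gas phase. The final single point yields a barrier of 8.2 kcal/mol in electronic energy above the separated molecules at ωB97X-D/def2-SVP//B3LYP-D3(BJ)/def2-SVP in the gas phase.

What energy separates the product from the reactants? The reference level has a -50.9 kcal/mol reaction energy in electronic energy between the separate, relaxed molecules of the two sides at B3LYP-D3(BJ)/def2-SVP in the gas phase. The next single point gives a -62.8 kcal/mol reaction energy in electronic energy between the separate, relaxed molecules of the two sides at M06-2X/6-31G(d)//B3LYP-D3(BJ)/def2-SVP in the gas phase. Then comes a -57.3 kcal/mol reaction energy in electronic energy between the separate, relaxed molecules of the two sides at PBE0-D3(BJ)/def2-SVP//B3LYP-D3(BJ)/def2-SVP in the gas phase. The final single point yields a -57.3 kcal/mol reaction energy in electronic energy between the separate, relaxed molecules of the two sides at ωB97X-D/def2-SVP//B3LYP-D3(BJ)/def2-SVP in the gas phase.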